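`O=[S@:5](c1ccccc1)[O:6][CH2:8][C:7](c1ccoc1)=[CH2:3]`

What does swapping the ethoxy group on C7 for a 3-furyl ring do to the barrier of the rearrangement below?

The 3-furyl member as drawn: `O=[S@:5](c1ccccc1)[O:6][CH2:8][C:7](c1ccoc1)=[CH2:3]>>O=[S:5](c1ccccc1)([CH2:3][C:7](c1ccoc1)=[CH2:8])=[O:6]`. The ethoxy member is the same reaction with the other group on C7: `CCO[C:7](=[CH2:3])[CH2:8][O:6][S@:5](=O)c1ccccc1>>CCO[C:7]([CH2:3][S:5](=O)(c1ccccc1)=[O:6])=[CH2:8]`.

Reading the left side of either one: S5 carries a phenyl ring, a terminal oxygen and O6; O6 is bonded to C8, C8 to C7, and C7 is double-bonded to C3. Now the right side. C3-S5 forms and C8-O6 breaks. O6 stays on S5 and O6-S5 rises to a double bond, while C3-C7 drops to a single bond and C7-C8 rises to a double bond. S5, O6, C8, C7 and C3 are the reacting atoms, and at the transition state they form a ring of five atoms.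

Where does the varied group sit? On C7, which keeps its three neighbours throughout. It is next to both carbons that change partners: C3 gains a bond and C8 loses one. Open points for me: does the barrier move at all, and in which direction? What differs between the two transition states, and at which bond?

Energies now. Unless something else is named, barriers are counted from the reactant at its lowest located minimum and given in electronic energy, in the gas phase, at ωB97M-V/def2-TZVP//B3LYP-D3(BJ)/def2-SVP. The calculation has it that from the ethoxy member to the 3-furyl member the barrier in electronic energy above the reactant at its lowest located minimum at ωB97M-V/def2-TZVP//B3LYP-D3(BJ)/def2-SVP in the gas phase goes down by 3.7 kcal/mol, from 43.5 kcal/mol to 39.8 kcal/mol. A second computed comparison sits beside it: the barrier in electronic energy above the reactant at its lowest located minimum at B3LYP-D3(BJ)/def2-SVP in the gas phase for the 3-furyl member, 38.3 kcal/mol, is lower than that for the ethoxy member, 41.3 kcal/mol.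

Next, each saddle point, bond by bond. Bond orders are Wiberg bond orders in the IAO basis, at B3LYP-D3(BJ)/def2-SVP. C8 is one neighbour of C7, and its bond to O6 is the one to ask about next. How long is it in each member? C8-O6 at the transition state of the ethoxy member, 2.12 Å, is longer than that bond at the transition state of the 3-furyl member, 2.05 Å. Then the forming bond at C3, the other neighbour of C7: C3-S5 at the transition state of the 3-furyl member, 2.54 Å, is shorter than that bond at the transition state of the ethoxy member, 2.58 Å.

Inside each member, which of the two bonds has come further along its own change? C8-O6 is further along than C3-S5 at the transition state of the ethoxy member; at the transition state of the 3-furyl member, C3-S5 is less advanced than C8-O6. Does the balance between them shift from one member to the other? The two members are about the same in the share of its change in bond order that C3-S5 has made and the share of its change in bond order that C8-O6 has made, all at the transition state. And where on the path do the saddle points lie? The transition state is central in both members.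

Where does the step end? The reaction energy in electronic energy between the reactant and the product, each at its lowest located minimum at ωB97M-V/def2-TZVP//B3LYP-D3(BJ)/def2-SVP in the gas phase for the ethoxy member, -11.1 kcal/mol, and that for the 3-furyl member, -10.6 kcal/mol, are about the same.

And the bond lengths at the transition state: does the C8-O6 distance go along with the barrier here?

In this pair the lower barrier in electronic energy above the reactant at its lowest located minimum at ωB97M-V/def2-TZVP//B3LYP-D3(BJ)/def2-SVP in the gas phase goes with the shorter C8-O6 distance at the transition state.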